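`c1n[cH:8][n:5][n:2][cH:3]1.FC(F)(F)c1cccc(C[C:4]#[CH:9])c1`

Bonds to sort out: C3-C9 and C8-C4 form, C3-N2 and N5-C8 break, all in `c1n[cH:8][n:5][n:2][cH:3]1.FC(F)(F)c1cccc(C[C:4]#[CH:9])c1>>FC(F)(F)c1cccc(C[c:4]2[cH:8]nc[cH:3][cH:9]2)c1.[N:2]#[N:5]`. Reading the drawing: the six-membered ring of `c1[cH:3][n:2][n:5][cH:8]n1` holds three nitrogens, and two of them, N2 and N5, sit next to each other. C3 is bonded to N2 and C8 to N5, so C3 and C8 are the ring carbons that take up the alkyne. The alkyne `[CH:9]#[C:4]Cc1cccc(C(F)(F)F)c1` brings C9, which carries a hydrogen, and C4, which carries the methylene link to the aryl ring with its trifluoromethyl group. The ring of `FC(F)(F)c1cccc(C[c:4]2[cH:9][cH:3]cn[cH:8]2)c1` runs through C4, C8, the remaining nitrogen, an unlabelled carbon, C3 and C9. N2 and N5 leave as `N#N`.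

Open points: do the ring closure and the loss of dinitrogen belong to one kinetic step, how high is the saddle point, how does that height move with the kind of energy quoted, and where does the step end up?

As drawn, from left to right, this step is a Diels-Alder reaction of a triazine or pyridazine with an alkyne in which dinitrogen leaves in the same kinetic step. From the saddle point the path followed at this level leads down to the aromatic ring and dinitrogen and passes the bicyclic adduct's geometry without stopping at a minimum.

Now the height. Here the level is ωB97M-V/def2-TZVP//B3LYP-D3(BJ)/def2-SVP in the gas phase, energies are told in electronic energy and a barrier is measured from the separated molecules, save where something else is named. The saddle point carries a barrier that comes to 22.6 kcal/mol above the separated molecules, in electronic energy at ωB97M-V/def2-TZVP//B3LYP-D3(BJ)/def2-SVP in the gas phase. The same saddle point carries other correct numbers too. I go through them one kind of energy at a time.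

Zero-point energy is the vibrational energy that a molecule keeps even in its lowest vibrational state. With that term included, the saddle point stands at a barrier that comes to 23.6 kcal/mol above the separated molecules, in electronic energy with zero-point energy at ωB97M-V/def2-TZVP//B3LYP-D3(BJ)/def2-SVP in the gas phase. Going from electronic energy to electronic energy with zero-point energy at B3LYP-D3(BJ)/def2-SVP in the gas phase moves the barrier, counted from the separated molecules, by 1.0 kcal/mol: the two values count as about the same.

Enthalpy is next, and here the saddle point stands at a barrier that comes to 22.9 kcal/mol above the separated molecules, in enthalpy at ωB97M-V/def2-TZVP//B3LYP-D3(BJ)/def2-SVP in the gas phase. Going from electronic energy to enthalpy at B3LYP-D3(BJ)/def2-SVP in the gas phase moves the barrier, counted from the separated molecules, by 0.3 kcal/mol: the two values count as about the same.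

Now free energy, starting with the harmonic treatment: the calculation has a barrier that comes to 37.1 kcal/mol above the separated molecules, in free energy (harmonic, 1 atm) at ωB97M-V/def2-TZVP//B3LYP-D3(BJ)/def2-SVP in the gas phase. Going from electronic energy to free energy (harmonic, 1 atm) at B3LYP-D3(BJ)/def2-SVP in the gas phase raises the barrier, counted from the separated molecules, by 14.5 kcal/mol. For the low modes after Grimme, the saddle point stands at a barrier that comes to 37.8 kcal/mol above the separated molecules, in free energy (low modes after Grimme, 1 atm) at ωB97M-V/def2-TZVP//B3LYP-D3(BJ)/def2-SVP in the gas phase. Going from electronic energy to free energy (low modes after Grimme, 1 atm) at B3LYP-D3(BJ)/def2-SVP in the gas phase raises the barrier, counted from the separated molecules, by 15.2 kcal/mol.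

The standard state is the remaining switch. The harmonic treatment now lands on a barrier that comes to 35.2 kcal/mol above the separated molecules, in free energy (harmonic, 1 M) at ωB97M-V/def2-TZVP//B3LYP-D3(BJ)/def2-SVP in the gas phase. Going from electronic energy to free energy (harmonic, 1 M) at B3LYP-D3(BJ)/def2-SVP in the gas phase raises the barrier, counted from the separated molecules, by 12.6 kcal/mol. The treatment after Grimme lands on a barrier that comes to 35.9 kcal/mol above the separated molecules, in free energy (low modes after Grimme, 1 M) at ωB97M-V/def2-TZVP//B3LYP-D3(BJ)/def2-SVP in the gas phase. Going from electronic energy to free energy (low modes after Grimme, 1 M) at B3LYP-D3(BJ)/def2-SVP in the gas phase raises the barrier, counted from the separated molecules, by 13.3 kcal/mol.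

Where does the step lead? The step has a reaction energy that comes to -96.5 kcal/mol between the minima at the two ends of the path, in electronic energy at ωB97M-V/def2-TZVP//B3LYP-D3(BJ)/def2-SVP in the gas phase. The path has a reaction energy that comes to -93.5 kcal/mol between the minima at the two ends of the path, in electronic energy at B3LYP-D3(BJ)/def2-SVP in the gas phase.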